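A: In `Fc1cc(F)cc([C:8]2=[CH:1][CH:9]=[CH:4][C@@H:7]2[SiH3:2])c1` the silyl group stands on C7 of a five-membered ring: does it step across to C4, which carries a hydrogen, or to C8, which carries the difluorophenyl ring?

B: Both are ring neighbours of C7. Lay out the fork with labels, starting from `Fc1cc(F)cc([C:8]2=[CH:1][CH:9]=[CH:4][C@@H:7]2[SiH3:2])c1`.

A: Si2 is the silicon of the silyl group. C7 is bonded to C4 and C8, C8 also to C1, C1 to C9, and C9 to C4. The drawn double bonds are C8-C1 and C9-C4. Path 1 runs `Fc1cc(F)cc([C:8]2=[CH:1][CH:9]=[CH:4][C@@H:7]2[SiH3:2])c1>>Fc1cc(F)cc([C:8]2=[CH:7][C@@H:4]([SiH3:2])[CH:9]=[CH:1]2)c1`. Si2-C4 forms and Si2-C7 breaks. C7-C8 rises to a double bond and C9-C1 rises to a double bond, while C4-C9 drops to a single bond and C1-C8 drops to a single bond.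

B: And the rival?

A: Path 2 runs `Fc1cc(F)cc([C:8]2=[CH:1][CH:9]=[CH:4][C@@H:7]2[SiH3:2])c1>>Fc1cc(F)cc([C@@:8]2([SiH3:2])[CH:1]=[CH:9][CH:4]=[CH:7]2)c1`. Si2-C8 forms and Si2-C7 breaks. C7-C4 rises to a double bond and C1-C9 rises to a double bond, while C8-C1 drops to a single bond and C9-C4 drops to a single bond.

B: What differs in the products, as drawn?

A: Path 1 ends in `Fc1cc(F)cc([C:8]2=[CH:7][C@@H:4]([SiH3:2])[CH:9]=[CH:1]2)c1`, with the silyl group on C4 and the difluorophenyl ring on C8, two separate ring carbons. Path 2 ends in `Fc1cc(F)cc([C:8]2([SiH3:2])[CH:1]=[CH:9][CH:4]=[CH:7]2)c1`, with both groups on C8. On both paths C7 keeps its hydrogen and gives up the silyl group.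

B: Then three things are open. How far has the silicon travelled at each transition state? How high is each barrier? And how do the two products compare in energy?

A: Geometry comes first. For what follows, by bond order is meant the Wiberg bond order in the IAO basis, at B3LYP-D3(BJ)/def2-SVP.

B: At the transition state of path 1, how do the bond that forms and the bond that breaks compare in length?

A: Si2-C4 at the transition state of path 1, 2.14 Å, and Si2-C7, 2.16 Å, are about the same.

B: Path 2 puts the silicon between C7 and C8. What are the lengths there?

A: Si2-C8 at the transition state of path 2, 2.16 Å, and Si2-C7, 2.19 Å, are about the same.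

B: Where do the two transition states stand along their paths?

A: In the calculation, the transition state is central in both paths. Set side by side, the two paths are about the same in the Si2-C7 distance, the mean share of their change in bond order that the two forming and breaking bonds have made and the synchronicity, all at the transition state.

B: The new bond ends on C4 on path 1 and on C8 on path 2, and C8 bears the difluorophenyl ring. How high are the barriers?

A: One convention for every energy from here: barriers are counted from the reactant at its lowest located minimum; unless something else is named they are given in electronic energy, in the gas phase, at ωB97M-V/def2-TZVP//B3LYP-D3(BJ)/def2-SVP. Across the fork, from path 1 to path 2 the barrier in electronic energy above the reactant at its lowest located minimum at ωB97M-V/def2-TZVP//B3LYP-D3(BJ)/def2-SVP in the gas phase goes up by 2.2 kcal/mol, from 12.4 kcal/mol to 14.6 kcal/mol.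

B: And the verdict on the two barriers?

A: Path 1 is favoured over path 2, of the paths computed.

B: Now the products from the opening.

A: The reaction energy in electronic energy between the separate, relaxed molecules of the two sides at ωB97M-V/def2-TZVP//B3LYP-D3(BJ)/def2-SVP in the gas phase on path 1, 0.7 kcal/mol, is lower than that on path 2, 5.4 kcal/mol.

B: The geometries came from a different method. What does that method give for the two barriers?

A: The barrier in electronic energy above the reactant at its lowest located minimum at B3LYP-D3(BJ)/def2-SVP in the gas phase on path 1, 14.5 kcal/mol, is lower than that on path 2, 17.2 kcal/mol.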